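`[CH2:6]=[N+:4]=[N-:3].COC[C:8](C)=[S:9]`

Two bonds have to be made in this step, C6-S9 and N3-C8, and the drawing shows where they go: `[CH2:6]=[N+:4]=[N-:3].COC[C:8](C)=[S:9]>>COC[C@:8]1(C)[N:3]=[N:4][CH2:6][S:9]1`. As drawn, from left to right, this step is a 1,3-dipolar cycloaddition of a diazo compound to a thiocarbonyl group. Partner A is `[CH2:6]=[N+:4]=[N-:3]`, which bears N3, N4 and C6, and partner B is `COC[C:8](C)=[S:9]`, which bears C8 and S9.

No bond has to break. S9-C8 drops to a single bond, and C6-N4 drops to a single bond. Now look at the reacting atoms. C6 carries two hydrogens and its link to N4. N3 is the end nitrogen of partner A, bonded only to N4. S9 is bonded only to C8, and C8 also carries a methyl group and a methoxymethyl group. In the product these two groups stay on C8, which now also holds S9 and N3. The new ring has five atoms: C8, N3, N4, C6 and S9.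

How close do the reacting atoms get at the transition state? The optimised structure has 2.48 Å for C6-S9 and 2.27 Å for N3-C8 at the transition state. The product end has C6-S9 measuring 1.83 Å at the product end of the path and N3-C8 measuring 1.48 Å. What motion carries the structure over the top? The saddle point has a single imaginary frequency of 320i cm-1. In that mode, C6-S9 makes up 48% of the stretching of the two forming bonds in the imaginary mode, and N3-C8 makes up 52% of the stretching of the two forming bonds in the imaginary mode.

By bond order is meant the Wiberg bond order in the IAO basis, by charge the IAO charge, at B3LYP-D3(BJ)/def2-SVP. How far has each new bond come? The saddle point shows a C6-S9 bond order of 0.32 at the transition state and an N3-C8 bond order of 0.28. C6-S9 stands at 33% of its change in bond order, and N3-C8 stands at 29% of its change in bond order. Does one of them run ahead of the other? At the transition state, C6-S9 and N3-C8 are about equally far along. The two drawn double bonds that end up single show an S9-C8 bond order of 1.54 at the transition state and a C6-N4 bond order of 1.36. And where does this structure lie between the two ends? This is an early transition state.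

Which way round do the frontier orbitals of the two partners meet across the smaller gap? The gap from the HOMO of partner B to the LUMO of partner A at B3LYP-D3(BJ)/def2-SVP, 4.6 eV, is larger than the gap from the HOMO of partner A to the LUMO of partner B at B3LYP-D3(BJ)/def2-SVP, 4.1 eV.

Now the energy. What follows is electronic energy at B3LYP-D3(BJ)/def2-TZVP on geometries from B3LYP-D3(BJ)/def2-SVP in the gas phase wherever nothing else is named, with each barrier counted from the complex of the two partners. How high is the climb? The calculation puts the step at a barrier of 7.9 kcal/mol in electronic energy above the complex of the two partners at B3LYP-D3(BJ)/def2-TZVP//B3LYP-D3(BJ)/def2-SVP in the gas phase. And where does the step end? It closes with a -23.0 kcal/mol reaction energy in electronic energy between the minima at the two ends of the path at B3LYP-D3(BJ)/def2-TZVP//B3LYP-D3(BJ)/def2-SVP in the gas phase. On the same geometries the more reliable ωB97M-V/def2-TZVP puts this step's reaction energy about 9 kcal/mol lower than B3LYP-D3(BJ)/def2-TZVP does, which would make it about -32 kcal/mol.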